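What happens to the ethyl group on sulfur in `C[S@:8]([CH2:5][CH3:1])=[N:2]S(=O)(=O)CC#N>>[CH2:1]=[CH2:5].C[S:8][NH:2]S(=O)(=O)CC#N`, and how high is the climb?

Let us go through it slowly, beginning with the forecaster, who saw only these structures. The forecaster thought of one motion on seeing them: N2 would reach back over the array of N2, S8, C5, C1 and H1 and take H1 from C1, with C5-S8 cleaving in the same motion.

You can read the basis for that picture off the drawing. On the left, S8 bears a methyl group, an ethyl group joined through C5, and a double bond to N2. N2 in turn bears a sulfonyl group, with a cyanomethyl group beyond it. C1 is the end carbon of the ethyl group, and H1 is one of its hydrogens. On the right, the former H1 sits on N2, while C1 and C5 have left as an alkene, and S8 keeps its methyl group and its link to N2, now a single bond. So H1-N2 forms, H1-C1 breaks and C5-S8 breaks.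

Now for the height of the barrier. The forecaster reasoned that the sulfonyl group and the cyanomethyl group would pull electron density from nitrogen, and that this weaker internal base would push the barrier up. It reasoned too that the carbon-sulfur bond should be weak and the departing sulfenamide a good leaving fragment, which should pull the barrier down. A plain ethyl group with unactivated hydrogens should give no help from the hydrocarbon side. The forecaster concluded that the balance would leave the barrier a little under that of an ethyl sulfoxide.

For the geometry, the forecaster expected the bond changes to be fairly synchronous. C5-S8 should be clearly stretched, and H1 should sit between C1 and N2. The forecaster concluded that the transition state would lie centrally between reactant and products.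

Now we can turn to the calculation.

The step drawn here, read from left to right, is a syn elimination of a sulfilimine over five centres, the nitrogen taking the beta hydrogen, giving an alkene and a sulfenamide.

The path runs in one stage, and along the path H1-C1 and H1-N2 change together. The optimised saddle point has a single imaginary frequency of 1057i cm-1.

Take the carbon-sulfur bond next. The calculation has C5-S8 measuring 1.84 Å at the reactant end of the path. Its counterpart on the saddle is C5-S8 measuring 2.46 Å at the transition state. The forecast of 2.35 Å for C5-S8 came out 0.11 Å too short, which counts as a hit.

Now follow the hydrogen. The reactant end of the path has H1-C1 measuring 1.10 Å at the reactant end of the path, and the transition state has H1-C1 measuring 1.32 Å at the transition state. On the nitrogen side, the computed structures give H1-N2 measuring 1.03 Å at the product end of the path. The saddle itself has H1-N2 measuring 1.39 Å at the transition state. The forecast of 1.35 Å for H1-N2 came out 0.04 Å too short, which counts as a hit.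

The motion across the saddle can be split up as well. Of the stretching of the three forming and breaking bonds in the imaginary mode, H1-N2 makes up 53%. Of the stretching of the three forming and breaking bonds in the imaginary mode, H1-C1 makes up 46%. Of the stretching of the three forming and breaking bonds in the imaginary mode, C5-S8 makes up 1%.

How far has each change gone? For this question, the charges are IAO charges and the bond orders are of Wiberg's kind, in the IAO basis, at B3LYP-D3(BJ)/def2-SVP. H1-N2 has covered 45% of the way to its product bond order at the transition state; H1-C1 has covered 49% of the way to its product bond order; C5-S8 has covered 56% of the way to its product bond order. The alkene's double bond is taking shape in C1-C5, with a C1-C5 bond order of 1.42. The three forming and breaking bonds have made 50% of their change in bond order on average. The same structure has a synchronicity of 0.94 at the transition state. The blind forecast that the transition state would be central holds: the transition state is central.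

That leaves your second question, the climb. For the energies, the level is ωB97X-D/def2-SVP//B3LYP-D3(BJ)/def2-SVP in the gas phase and the energies are given in electronic energy, unless something else is named; a barrier is counted from the minimum at the reactant end of the path. The overall step comes with a reaction energy in electronic energy between the minima at the two ends of the path at ωB97X-D/def2-SVP//B3LYP-D3(BJ)/def2-SVP in the gas phase that comes to 0.6 kcal/mol. The climb itself comes out as a barrier of 28.5 kcal/mol in electronic energy above the minimum at the reactant end of the path at ωB97X-D/def2-SVP//B3LYP-D3(BJ)/def2-SVP in the gas phase. The blind forecast of 29.0 kcal/mol for the barrier in electronic energy above the minimum at the reactant end of the path at ωB97X-D/def2-SVP//B3LYP-D3(BJ)/def2-SVP in the gas phase came out 0.5 kcal/mol too high, which counts as a hit. Oxidised sulfur needs a larger basis than def2-SVP. With the geometries unchanged, a better level, ωB97M-V/def2-TZVP, gives this step a barrier of 35.8 kcal/mol and a reaction energy of +8.0 kcal/mol.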